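`COC[C:6]([CH2:9][CH2:8][CH:4]=[CH2:5])=[CH2:1]`

In `C=CCCC(=C)COC` a chain of six carbon atoms runs from the methylene end C1 through C6, C9, C8 and C4 to the methylene end C5. C6 carries the only substituent, a methoxymethyl group, whose ether oxygen stands one carbon away from the reacting chain; C4 carries only hydrogen. In the labelled reaction `COC[C:6]([CH2:9][CH2:8][CH:4]=[CH2:5])=[CH2:1]>>COC[C:6](=[CH2:9])[CH2:1][CH2:5][CH:4]=[CH2:8]` the bond C5-C1 forms and the bond C8-C9 breaks. C9-C6 rises to a double bond and C6-C1 drops to a single bond. Likewise C4-C8 rises to a double bond and C5-C4 drops to a single bond. The reacting atoms form a ring of six atoms at the transition state, in the chair shape. C6 keeps its place as the second carbon of the chain, so the product, as drawn, is the same compound as the reactant.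

From this identity the forecaster reasoned that the reaction energy should be close to nothing, and that any remainder would come from a difference in conformer between the two sides. For the barrier the forecaster reasoned from the unsubstituted parent diene passing through its chair. It thought that a saturated carbon substituent at the second position would shift the barrier only slightly downward, and that the ether oxygen would hardly take part. A barrier close to that of the parent was therefore expected.

For the energies one convention applies: what follows is electronic energy at ωB97M-V/def2-TZVP on geometries from B3LYP-D3(BJ)/def2-SVP in the gas phase wherever nothing else is named, with each barrier counted from the reactant at its lowest located minimum. For the climb to the chair saddle point the calculation gives a barrier in electronic energy above the reactant at its lowest located minimum at ωB97M-V/def2-TZVP//B3LYP-D3(BJ)/def2-SVP in the gas phase that comes to 38.2 kcal/mol. The blind forecast of 33.5 kcal/mol for the barrier in electronic energy above the reactant at its lowest located minimum at ωB97M-V/def2-TZVP//B3LYP-D3(BJ)/def2-SVP in the gas phase was 4.7 kcal/mol too low. The two sides of the step are separated by a reaction energy in electronic energy between the separate, relaxed molecules of the two sides at ωB97M-V/def2-TZVP//B3LYP-D3(BJ)/def2-SVP in the gas phase that comes to 0.4 kcal/mol. On this second quantity, the blind forecast of 0.3 kcal/mol for the reaction energy in electronic energy between the separate, relaxed molecules of the two sides at ωB97M-V/def2-TZVP//B3LYP-D3(BJ)/def2-SVP in the gas phase was 0.1 kcal/mol too low, which counts as a hit.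

The starting point of the count can also be the end of the path itself, and from there the same saddle point has a barrier in electronic energy above the minimum at the reactant end of the path at ωB97M-V/def2-TZVP//B3LYP-D3(BJ)/def2-SVP in the gas phase that comes to 38.2 kcal/mol. What remains to vary is the level on fixed geometries: on the geometries optimised at B3LYP-D3(BJ)/def2-SVP, the saddle point's and those of the minima on both sides, the barrier in electronic energy above the reactant at its lowest located minimum in the gas phase comes to 33.0 kcal/mol at B3LYP-D3(BJ)/def2-SVP, 32.2 kcal/mol at B3LYP-D3(BJ)/6-31G(d), 33.1 kcal/mol at B3LYP-D3(BJ)/def2-TZVP, 38.4 kcal/mol at ωB97X-D/def2-SVP and 38.2 kcal/mol at ωB97M-V/def2-TZVP. Each of these can be held against the geometry's own level. With the Pople-type basis, set against B3LYP-D3(BJ)/def2-SVP, B3LYP-D3(BJ)/6-31G(d)//B3LYP-D3(BJ)/def2-SVP moves the barrier, counted from the reactant at its lowest located minimum, by 0.7 kcal/mol, which counts as about the same, both in electronic energy in the gas phase. With the triple-zeta basis, set against B3LYP-D3(BJ)/def2-SVP, B3LYP-D3(BJ)/def2-TZVP//B3LYP-D3(BJ)/def2-SVP moves the barrier, counted from the reactant at its lowest located minimum, by 0.1 kcal/mol, which counts as about the same, both in electronic energy in the gas phase. With the functional changed, set against B3LYP-D3(BJ)/def2-SVP, ωB97X-D/def2-SVP//B3LYP-D3(BJ)/def2-SVP raises the barrier, counted from the reactant at its lowest located minimum, by 5.4 kcal/mol, both in electronic energy in the gas phase.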